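Note to self, groups as drawn. The reactant is `CC(=O)OC[c:4]1[n:2][n:6][n:8](-c2ccccc2)[n:3]1`. C4, the one ring carbon, carries a methylene, and that methylene carries the oxygen of an acetate ester, so the whole substituent is an acetoxymethyl group. The carbonyl carbon of the ester sits three atoms out from C4, with the methylene and the ester oxygen in between. N8 carries a phenyl ring directly.

The central ring holds five atoms, one carbon and four nitrogens. Walking round it from C4, the order is N2, N6, N8, N3 and back to C4. N2, N6 and N3 carry no substituent, and N3 stands between the two substituted ring atoms, C4 and N8.

Now the step. The ring opens at two places: C4-N2 breaks and N8-N6 breaks. N2 and N6 leave the molecule as `[N:2]#[N:6]`, and N6-N2 rises to a triple bond. In the part that stays, C4-N3 rises to a triple bond.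

What remains is the open chain `CC(=O)OC[C:4]#[N+:3][N-:8]c1ccccc1`, a nitrile imine. Its three-atom core runs C4, N3, N8, with a formal plus charge on N3 and a formal minus charge on N8. The acetoxymethyl group stays on C4, which is now the nitrile carbon, and the phenyl ring stays on N8, which is now the negatively charged nitrogen. The ester and the phenyl ring keep all their bonds as drawn. So one molecule gives two: dinitrogen, and a chain with the acetoxymethyl group at one end and the phenyl ring at the other.

A card of this reaction's class is counted over 39 reactions that we have computed ourselves, each with a path that joins its two ends; each is, as drawn, a loss of dinitrogen from a 2,5-disubstituted tetrazole to a nitrile imine; all of them have an acceptor group, an alkyl group or a substituted alkyl group as their varied group; the same holds of this reaction, which is not one of them. A barrier counts from the minimum at the reactant end of the path; all energies are electronic, at ωB97M-V/def2-TZVP//B3LYP-D3(BJ)/def2-SVP in the gas phase. Eight of ten barriers of the card lie between 45.7 kcal/mol and 52.9 kcal/mol; the median, 51.5 kcal/mol, is the estimate for this reaction. Tried on its own members, each left out in turn, the median of the others misses the calculated barrier by 2.3 kcal/mol on the mean; 79% of these estimates lie within two kcal/mol. Calculated, this reaction's barrier is 46.0 kcal/mol. That lies inside the span of the card's middle eight tenths. The estimate missed by 5.5 kcal/mol, too high; that is larger than the card's mean error of 2.3 kcal/mol. At the saddle point, C4-N2 measures 1.78 Å to 1.83 Å in eight of ten of the card's reactions; the estimate, their median, is 1.81 Å, the calculated length 1.76 Å, 0.05 Å apart; N8-N6 measures 2.13 Å to 2.26 Å in eight of ten of the card's reactions; the estimate, their median, is 2.16 Å, the calculated length 2.26 Å, 0.10 Å apart. By how far its bonds have changed, this is a late transition state.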